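The 4-(trifluoromethyl)phenyl member is `C[C:9]([CH3:4])=[CH:2]/[CH:7]=[N:8]/c1ccc(C(F)(F)F)cc1>>C[C:9](=[CH2:4])/[CH:2]=[CH:7]\[NH:8]c1ccc(C(F)(F)F)cc1`, and the cyclopropyl member is `C[C:9]([CH3:4])=[CH:2]/[CH:7]=[N:8]/C1CC1>>C[C:9](=[CH2:4])/[CH:2]=[CH:7]\[NH:8]C1CC1`.

One class holds both reactions shown: taken from left to right as drawn, either one is a [1,5] sigmatropic shift of hydrogen from a methyl group, cis to the imine carbon and facing the lone pair of nitrogen, to the nitrogen of a 1-azadiene, giving a dienamine.

The single change between the two is the group on N8: the 4-(trifluoromethyl)phenyl member carries a 4-(trifluoromethyl)phenyl ring there, the cyclopropyl member a cyclopropyl ring. On the left-hand side of each member stands the azadiene, with N8 doubly bonded to C7, C7 joined to C2, and C2 doubly bonded to C9; C9 bears the methyl carbon C4, which carries H4, and a further methyl group. On the right-hand side stands the dienamine, in which N8 bears the former H4 and C4 is a methylene end on C9. The right-hand side has the bond H4-N8, which the left-hand side has not, and the bond H4-C4 is gone. In the same reaction C4-C9 rises to a double bond and C2-C7 rises to a double bond, while C9-C2 drops to a single bond and C7-N8 drops to a single bond. These changes are the same in both members. On the left-hand side the varied group sits directly on N8, an atom whose bonds change; on the right-hand side it stands on N8 beside H4 and C7. In the 4-(trifluoromethyl)phenyl member the trifluoromethyl group stands at the ring position para to the carbon bonded to N8; in the cyclopropyl member a ring carbon is bonded to N8.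

One definition serves both members: right-hand side less left-hand side, taken between the reactant and the product, each at its lowest located minimum; the four numbers rest on the structures optimised at B3LYP-D3(BJ)/def2-SVP; only the level changes; the reaction energies stay electronic and in the gas phase; lower means more negative or less positive, and a lower member is named only where the two differ by more than 1.0 kcal/mol.

The 4-(trifluoromethyl)phenyl member's reaction energy at B3LYP-D3(BJ)/def2-SVP amounts to 1.2 kcal/mol, the cyclopropyl member's to 6.0 kcal/mol; the 4-(trifluoromethyl)phenyl member's reaction energy is the lower of the two, by 4.8 kcal/mol.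

At B3LYP-D3(BJ)/def2-TZVP, 1.4 kcal/mol is computed as the reaction energy of the 4-(trifluoromethyl)phenyl member, 6.5 kcal/mol as that of the cyclopropyl member; the two differ by 5.1 kcal/mol, with the 4-(trifluoromethyl)phenyl member the lower.

On paper, the cyclopropyl member's reaction forwards and the 4-(trifluoromethyl)phenyl member's backwards add up to an exchange, whose energy is the cyclopropyl member's reaction energy less the 4-(trifluoromethyl)phenyl member's.

Putting B3LYP-D3(BJ)/def2-TZVP in place of B3LYP-D3(BJ)/def2-SVP shifts the 4-(trifluoromethyl)phenyl member's reaction energy by +0.2 kcal/mol and the cyclopropyl member's by +0.5 kcal/mol; the difference was +4.8 kcal/mol and becomes +5.1 kcal/mol: a change of 0.3 kcal/mol.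

From 46 reactions of this class 57 pairs were formed and counted: the median sizes are 0.3 kcal/mol for the shift of a reaction energy and 0.2 kcal/mol for the change of a difference; in eight pairs out of ten the change stays at 0.8 kcal/mol or less; 50 pairs can be ranked at B3LYP-D3(BJ)/def2-SVP, and at B3LYP-D3(BJ)/def2-TZVP the ranking is unchanged in 46, reversed in none and lost, as too close, in 4; this pair was itself counted.

For a pair of the class that was not counted, the difference at B3LYP-D3(BJ)/def2-TZVP can be put equal to the one at B3LYP-D3(BJ)/def2-SVP, a rule that is off by 0.8 kcal/mol or less eight times out of ten; in 46 of the 50 ranked pairs the lower member stays the same; single reaction energies are shifted more, but less than twice as much: 0.3 kcal/mol against 0.2 kcal/mol in the median; agreement between the two settings is counted; the accuracy of either level is a separate matter.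

Held against that rule, this pair's difference changes by 0.3 kcal/mol, within the rule's 0.8 kcal/mol; at B3LYP-D3(BJ)/def2-SVP as at B3LYP-D3(BJ)/def2-TZVP, the lower reaction energy belongs to the 4-(trifluoromethyl)phenyl member.

How often such an estimate holds was counted on some computed cases of the class; for further cases it may hold less often.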